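In `C[C:2](C)=[N:8][CH2:1][N:6](C)C>>C[C:2](C)([N:8]=[CH2:1])[N:6](C)C` the bond to be made is N6-C2 and the bond to be broken is C1-N6. In this step a carbon-nitrogen bond forms, a carbon-nitrogen bond breaks, a carbon-nitrogen single bond becomes a double bond and a carbon-nitrogen double bond becomes a single bond; the steps of its class, steps that start from one molecule, taken from a public data set and computed anew, all share this pattern of bonds between the same elements. In the steps of one class the same bonds change and the same ones share an atom; the members have at most 10 non-hydrogen atoms.

What is the reactant? It is an open chain, the imine of acetone with a dimethylaminomethyl group on its nitrogen. C2 bears two methyl groups and a double bond to N8. N8 has a single bond to C1, a methylene carbon, and C1 has a single bond to N6, which bears two methyl groups.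

Where does N6 end up? On C2: C1-N6 breaks and N6-C2 forms. At the saddle point the reacting atoms C1, N8, C2 and N6 form a ring of four atoms.

And the carbon-nitrogen double bond? C2-N8 drops to a single bond and C1-N8 rises to a double bond.

What is new in the product? C2 now bears N6 and N8 beside its two methyl groups, and C1 is a methylene end on a double bond to N8.

One level throughout, B3LYP-D3(BJ)/def2-SVP, gas phase, geometries and harmonic frequencies included; in this class one molecule passes through the saddle point; each barrier is taken from the minimum at the reactant end of the path. To the electronic barrier is added the change in zero-point energy, the energy that a molecule's vibrations keep even at absolute zero. With zero-point energy the barrier of this step reads 57.6 kcal/mol, in electronic energy 58.7 kcal/mol: they differ by the correction, -1.1 kcal/mol. 99 steps counted for the class: a median correction of -1.6 kcal/mol, four in five between -2.5 kcal/mol and -0.8 kcal/mol; this step's correction lies inside that range. To estimate a further step of this class, take 1.6 kcal/mol off its electronic barrier and expect to be within 0.9 kcal/mol, as for at least four in five counted steps. On this step the rule predicts 57.1 kcal/mol, the calculation finds 57.6 kcal/mol, 0.5 kcal/mol away, inside the margin.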